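How high is the barrier to turning this amide about its carbon-nitrogen bond? The structure is `[NH:2]([C:5](=[O:6])[C:7]1c2cc(Cl)ccc2S(=O)(N([C:1]=1O)C)=O)[c:4]1scc[n:3]1`. The moving part is C5-N2: carbonyl carbon C5 is bonded to C7 of the sulfonyl ring, and N2 carries H2 and C4 of the thiazole ring. What happens here is a rotation about the carbon-nitrogen bond of an N-aryl amide. A hydroxyl group sits on C1, and the sulfonyl ring is fused to a chlorinated benzene ring. OrbMol v2 (a neural network potential) gave both geometries and energies.

The forecaster read the start as the usual trans amide, with C4 beside O6, the thiazole conjugated with the amide, its sulfur probably in a mildly attractive contact with O6, and H2 pointing toward C7 and the benzo ring. The enol hydroxyl on C1 was taken to donate a hydrogen bond to O6 in both end states, pushing charge onto O6 and strengthening the partial double bond between C5 and N2, which pushed the barrier up. Against this, the thiazole was thought to draw the nitrogen lone pair into itself, and crowding around C7 was thought to twist the amide a little, which brought the barrier down. These effects were judged to roughly cancel, leaving a value typical of an anilide-like amide. With H2 beside O6 at the end, the thiazole was pushed toward C7 and the peri hydrogen of the benzo ring, and the forecaster counted the clash, the forced twisting, the lost sulfur-oxygen contact and the poorer dipole alignment as placing that form above the start. At the saddle the nitrogen lone pair was taken to be uncoupled from the carbonyl, and the axis was pictured as stretching toward a single bond between trigonal carbon and nitrogen.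

Barriers start from the starting minimum, as gas-phase electronic energy. The path crosses a saddle point 15.7 kcal/mol above the start. The path was traced from a single initial conformer. On the barrier the forecaster gave 15.5 kcal/mol, which is 0.2 kcal/mol too low. The second minimum sits 10.9 kcal/mol above the first, which leaves 4.8 kcal/mol for the reverse step. The forecast of 6.0 kcal/mol for end minus start lay 4.9 kcal/mol too low. The side of O6 is held by C4 in the first minimum and by H2 in the second minimum. At the transition state both groups on N2 lean toward O6, one on each face of the carbonyl plane. The torsion O6-C5-N2-H2 passes from about 175° through 56° in the transition structure to about 10°, and the torsion angle O6-C5-N2-C4 moves from about -5° through -70° at the saddle to about -145°. C5-N2 runs from 1.36 Å through 1.44 Å at the saddle point to 1.38 Å. The guess of 1.44 Å for the axis at the saddle point met the computed value. The angle sum at N2 goes from 360° in the first minimum to about 335° at the transition state and to 356° in the second minimum. Just one of the two ways over the top was followed. A turn about C7-C5 comes with the motion, and the twist about C7-C5 (zero when flat) reads about 0° in the transition structure, against about 15° in the first minimum and about 30° in the second minimum. The departure from flat about N2-C4 is about 5° in the first minimum, about 30° in the transition structure and about 20° in the second minimum. The potential approximates ωB97M-V in def2-TZVPD.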